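All four paths start from the same two molecules, the nitrile oxide `CC[C:3]#[N+:2][O-:1]` and the bromoquinone `O=C1C=CC(=O)C(Br)=C1`. In the nitrile oxide, C3 is the carbon, O1 the oxygen and N2 the nitrogen between them. Each path joins C3 and O1 to two neighbouring carbons of the six-membered quinone ring. Two bonds form in every case, and a new five-membered ring closes onto the quinone ring, which keeps both of its carbonyl groups. At the transition state of each path, the reacting atoms form a ring of five atoms.

Where do the paths part? The quinone ring has two carbon-carbon double bonds to offer, and each can be approached with two pairings of atoms. One double bond bears the bromine at one end, and the other has a hydrogen at each end.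

Take the bromine-bearing double bond, numbered as in `O=C1C=CC(=O)[CH:10]=[C:6]1Br`. C6 carries the bromine and C10 a hydrogen. Path 4 forms C3-C10 and O1-C6, which gives `CC[C:3]1=[N:2][O:1][C@:6]2(Br)C(=O)C=CC(=O)[C@H:10]12`. Path 3 forms C3-C6 and O1-C10, which gives `CCC1=NO[C@@H]2C(=O)C=CC(=O)[C@]12Br`. In both products, the bromine stands on a ring-fusion carbon.

Now the other double bond, numbered as in `O=C1C=C(Br)C(=O)[CH:9]=[CH:5]1`. Here C5 and C9 each carry a hydrogen. Path 2 forms C3-C9 and O1-C5, which gives `CC[C:3]1=[N:2][O:1][C@H:5]2C(=O)C=C(Br)C(=O)[C@@H:9]12`. Path 1 forms C3-C5 and O1-C9, which gives `CCC1=NO[C@H]2C(=O)C(Br)=CC(=O)[C@@H]12`. In these two products, the bromine stays on the ring's remaining double bond.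

That leaves three questions. What does each transition state look like? How high is each barrier? Does the reaction energy go along with the barrier?

Start with the structures. Throughout, by bond order is meant the Wiberg bond order in the IAO basis, at B3LYP-D3(BJ)/def2-SVP.

On path 4, the oxygen meets the carbon that bears the bromine. The saddle point shows lengths of 2.08 Å for C3-C10 and 2.33 Å for O1-C6 at the transition state of path 4. At this structure, C3-C10 has made 37% of its change in bond order, and O1-C6 has made 21% of its change in bond order. Which of the two new bonds has come further here? C3-C10 is further along than O1-C6 at the transition state of path 4.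

On path 3, C6 and C10 swap partners. The optimised structure has lengths of 2.14 Å for C3-C6 and 2.14 Å for O1-C10 at the transition state of path 3. At this point, C3-C6 has made 35% of its change in bond order, and O1-C10 has made 32% of its change in bond order.

Path 2 moves to the double bond with the two hydrogens. Its saddle point shows lengths of 2.14 Å for C3-C9 and 2.20 Å for O1-C5 at the transition state of path 2. There, C3-C9 has made 35% of its change in bond order, and O1-C5 has made 29% of its change in bond order.

Path 1 pairs the same two ring carbons the other way round. Its saddle point shows lengths of 2.13 Å for C3-C5 and 2.22 Å for O1-C9 at the transition state of path 1. There, C3-C5 has made 35% of its change in bond order, and O1-C9 has made 28% of its change in bond order.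

Where do these four saddle points lie on the way from the molecules to the products? The transition state is early in all four paths.

How high are the barriers? Unless something else is named, an energy here is an electronic energy at ωB97M-V/def2-TZVP on geometries from B3LYP-D3(BJ)/def2-SVP in the gas phase, and a barrier is counted from the separated molecules. On the bromine-bearing double bond, the calculation gives a barrier of 7.8 kcal/mol in electronic energy above the separated molecules at ωB97M-V/def2-TZVP//B3LYP-D3(BJ)/def2-SVP in the gas phase on path 4. The swapped pairing of atoms on that double bond has a barrier of 8.6 kcal/mol in electronic energy above the separated molecules at ωB97M-V/def2-TZVP//B3LYP-D3(BJ)/def2-SVP in the gas phase on path 3. On the double bond with the two hydrogens, the computed value is a barrier of 6.3 kcal/mol in electronic energy above the separated molecules at ωB97M-V/def2-TZVP//B3LYP-D3(BJ)/def2-SVP in the gas phase on path 2. The swapped pairing there has a barrier of 6.9 kcal/mol in electronic energy above the separated molecules at ωB97M-V/def2-TZVP//B3LYP-D3(BJ)/def2-SVP in the gas phase on path 1.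

Can the two paths on the hydrogen-bearing double bond be told apart? The barrier in electronic energy above the separated molecules at ωB97M-V/def2-TZVP//B3LYP-D3(BJ)/def2-SVP in the gas phase of path 2 and that of path 1 lie 0.6 kcal/mol apart, which counts as about the same. In the calculation, path 2 and path 1 lie too close to name a winner.

How do the paths on the bromine-bearing double bond stand beside these two? The barrier in electronic energy above the separated molecules at ωB97M-V/def2-TZVP//B3LYP-D3(BJ)/def2-SVP in the gas phase on path 2, 6.3 kcal/mol, is lower than that on path 4, 7.8 kcal/mol. The barrier in electronic energy above the separated molecules at ωB97M-V/def2-TZVP//B3LYP-D3(BJ)/def2-SVP in the gas phase on path 2, 6.3 kcal/mol, is lower than that on path 3, 8.6 kcal/mol. The barrier in electronic energy above the separated molecules at ωB97M-V/def2-TZVP//B3LYP-D3(BJ)/def2-SVP in the gas phase on path 1, 6.9 kcal/mol, and that on path 4, 7.8 kcal/mol, are about the same. Across the whole set of paths, the calculation finds a range of 2.3 kcal/mol between the lowest and the highest value of the barrier in electronic energy above the separated molecules at ωB97M-V/def2-TZVP//B3LYP-D3(BJ)/def2-SVP in the gas phase in the series.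

Last come the four products, each measured against the same starting molecules. In rising order of the reaction energy in electronic energy between the separate, relaxed molecules of the two sides at ωB97M-V/def2-TZVP//B3LYP-D3(BJ)/def2-SVP in the gas phase: path 4, -43.9 kcal/mol; path 1, -41.9 kcal/mol, and path 2, -41.6 kcal/mol, about the same; path 3, -39.9 kcal/mol.

Does the reaction energy go along with the barrier here?

Among the four paths, in two of the three pairs that differ in both, the lower barrier in electronic energy above the separated molecules at ωB97M-V/def2-TZVP//B3LYP-D3(BJ)/def2-SVP in the gas phase goes with the lower reaction energy between the separate, relaxed molecules of the two sides, in the other one with the higher: the two do not go one way together.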